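I start from the ring in which the bonds change, and I write the step down to see it: `CC(C)/[CH:6]=[S+:7]/[O-:2].C[C:3](C(F)(F)F)=[CH2:1]>>CC(C)[C@@H:6]1[S:7][O:2][C@@:3](C)(C(F)(F)F)[CH2:1]1`. At the saddle point the reacting atoms C6, S7, O2, C3 and C1 form a ring of five atoms, and the shape is endo. Endo and exo go by the alkene's methyl group here, and not by its trifluoromethyl group. As drawn, from left to right, this step is a 1,3-dipolar cycloaddition of a sulfine (a thiocarbonyl oxide) to an alkene.

Now I read the left partner. C6 carries the isopropyl group and one hydrogen, and it is double-bonded to S7. S7 carries the formal plus charge. O2 sits on S7 and carries the formal minus charge. Then the right partner. C3 bears a methyl group and the trifluoromethyl group. C1 is a methylene end, double-bonded to C3.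

Next, the product side. C6-C1 forms. O2-C3 forms. C6-S7 drops to a single bond. C1-C3 drops to a single bond. S7 and O2 stay joined, and the formal charges are gone. The left partner brings three atoms to the product ring: C6, S7 and O2. The right partner brings two: C3 and C1. In the product, C6 and C3 each carry four different substituents. I commit to that list of changes and move on.

Now the energies. The saddle point and the minima on both sides were optimised at B3LYP-D3(BJ)/def2-SVP. Every other level here is a single point on those geometries. Three things are open. How high is the barrier at the geometry's own level? How much energy does the step release? How large is the shift in the barrier at each of the three other levels?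

I fix my terms now: barriers are counted from the separated molecules; unless something else is named they are given in electronic energy, in the gas phase, at B3LYP-D3(BJ)/def2-SVP.

For the step itself the calculation gives a 6.9 kcal/mol barrier in electronic energy above the separated molecules at B3LYP-D3(BJ)/def2-SVP in the gas phase. From the left side to the right side I have a -46.0 kcal/mol reaction energy in electronic energy between the separate, relaxed molecules of the two sides at B3LYP-D3(BJ)/def2-SVP in the gas phase. I hold on to those two numbers and go on.

The first single point gives a 15.4 kcal/mol barrier in electronic energy above the separated molecules at PBE0-D3(BJ)/def2-TZVP//B3LYP-D3(BJ)/def2-SVP in the gas phase. For the two sides I write down a -36.0 kcal/mol reaction energy in electronic energy between the separate, relaxed molecules of the two sides at PBE0-D3(BJ)/def2-TZVP//B3LYP-D3(BJ)/def2-SVP in the gas phase. In electronic energy in the gas phase, the change from B3LYP-D3(BJ)/def2-SVP to PBE0-D3(BJ)/def2-TZVP//B3LYP-D3(BJ)/def2-SVP raises the barrier, counted from the separated molecules, by 8.5 kcal/mol.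

That one is done. The next single point comes to an 18.1 kcal/mol barrier in electronic energy above the separated molecules at ωB97M-V/def2-TZVP//B3LYP-D3(BJ)/def2-SVP in the gas phase. The two sides stand at a -37.8 kcal/mol reaction energy in electronic energy between the separate, relaxed molecules of the two sides at ωB97M-V/def2-TZVP//B3LYP-D3(BJ)/def2-SVP in the gas phase. In electronic energy in the gas phase, the change from B3LYP-D3(BJ)/def2-SVP to ωB97M-V/def2-TZVP//B3LYP-D3(BJ)/def2-SVP raises the barrier, counted from the separated molecules, by 11.2 kcal/mol.

One single point remains. I note a 21.1 kcal/mol barrier in electronic energy above the separated molecules at ωB97X-D/def2-TZVP//B3LYP-D3(BJ)/def2-SVP in the gas phase. The figure for the two sides is a -33.4 kcal/mol reaction energy in electronic energy between the separate, relaxed molecules of the two sides at ωB97X-D/def2-TZVP//B3LYP-D3(BJ)/def2-SVP in the gas phase. In electronic energy in the gas phase, the change from B3LYP-D3(BJ)/def2-SVP to ωB97X-D/def2-TZVP//B3LYP-D3(BJ)/def2-SVP raises the barrier, counted from the separated molecules, by 14.3 kcal/mol.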